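Let us start at the board with what is drawn: `Cl[C:6](/[CH:5]=[CH:9]/CCC[CH:3]=[CH2:4])=[CH2:2]>>Cl[C:6]1=[CH:5][C@H:9]2CCC[C@@H:3]2[CH2:4][CH2:2]1`. On the left, C6 carries the chlorine and is bonded to C5 and to the methylene end C2. C5 is double-bonded to C9. C9 carries a chain of three methylene groups that runs to C3, and C3 is double-bonded to the methylene end C4. On the right we see two new bonds, C9-C3 and C2-C4. The chlorine stays on C6.

The step drawn here, read from left to right, is an intramolecular Diels-Alder reaction.

The saddle point we are discussing has a trans ring fusion. The forecaster reasoned that a terminal alkene and a chlorine-bearing diene would bring little polar activation. It reasoned that the three-carbon tether would pinch the transition state and that the closing five-membered ring would add to the electronic barrier. It expected a barrier typical of a concerted step between unactivated partners. The forecaster reasoned that trading two pi bonds for two sigma bonds would be strongly exothermic. It expected the fused bicyclic product to give back some of that.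

Let us fix our terms: here the level is ωB97M-V/def2-TZVP//B3LYP-D3(BJ)/def2-SVP in the gas phase, energies are told in electronic energy and a barrier is measured from the reactant at its lowest located minimum, save where something else is named. The calculation gives a barrier of 28.1 kcal/mol above the reactant at its lowest located minimum, in electronic energy at ωB97M-V/def2-TZVP//B3LYP-D3(BJ)/def2-SVP in the gas phase. On the barrier: the blind forecast of 25.0 kcal/mol for the barrier in electronic energy above the reactant at its lowest located minimum at ωB97M-V/def2-TZVP//B3LYP-D3(BJ)/def2-SVP in the gas phase came out 3.1 kcal/mol too low.

Now we walk through the kinds of energy for this one saddle point. Next on the board stands a barrier of 29.0 kcal/mol above the reactant at its lowest located minimum, in electronic energy with zero-point energy at ωB97M-V/def2-TZVP//B3LYP-D3(BJ)/def2-SVP in the gas phase.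

The enthalpy of activation is the enthalpy of the saddle point minus that of the reactant. We write down a barrier of 27.7 kcal/mol above the reactant at its lowest located minimum, in enthalpy at ωB97M-V/def2-TZVP//B3LYP-D3(BJ)/def2-SVP in the gas phase. The free-energy column opens with a barrier of 32.0 kcal/mol above the reactant at its lowest located minimum, in free energy (harmonic, 1 atm) at ωB97M-V/def2-TZVP//B3LYP-D3(BJ)/def2-SVP in the gas phase. Treating the low modes brings a barrier of 31.0 kcal/mol above the reactant at its lowest located minimum, in free energy (low modes after Grimme, 1 atm) at ωB97M-V/def2-TZVP//B3LYP-D3(BJ)/def2-SVP in the gas phase. The standard state is our final switch, and here we have a barrier of 31.0 kcal/mol above the reactant at its lowest located minimum, in free energy (low modes after Grimme, 1 M) at ωB97M-V/def2-TZVP//B3LYP-D3(BJ)/def2-SVP in the gas phase.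

Now we keep the geometries and change the method. Level after level on the same structures (the saddle point and the minima on both sides, from B3LYP-D3(BJ)/def2-SVP), the barrier in electronic energy above the reactant at its lowest located minimum in the gas phase reads 23.7 kcal/mol at B3LYP-D3(BJ)/def2-SVP, 28.6 kcal/mol at B3LYP/6-31G(d), 24.8 kcal/mol at M06-2X/6-31G(d) and 28.1 kcal/mol at ωB97M-V/def2-TZVP.

Solvent comes last. With acetonitrile, the barrier, counted from the reactant at its lowest located minimum, moves by 0.5 kcal/mol on the way from the gas phase into the SMD (solvation model based on density) continuum model of acetonitrile, at B3LYP-D3(BJ)/def2-SVP, in electronic energy: the two values count as about the same. Turning to toluene, the barrier, counted from the reactant at its lowest located minimum, moves by 0.3 kcal/mol on the way from the gas phase into the SMD (solvation model based on density) continuum model of toluene, at B3LYP-D3(BJ)/def2-SVP, in electronic energy: the two values count as about the same.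

Now to where the step leads. The path ends with a reaction energy of -40.2 kcal/mol between the minima at the two ends of the path, in electronic energy at ωB97M-V/def2-TZVP//B3LYP-D3(BJ)/def2-SVP in the gas phase. The separate minima give a reaction energy of -36.9 kcal/mol between the reactant and the product, each at its lowest located minimum, in electronic energy at ωB97M-V/def2-TZVP//B3LYP-D3(BJ)/def2-SVP in the gas phase. The blind forecast of -38.0 kcal/mol for the reaction energy in electronic energy between the reactant and the product, each at its lowest located minimum at ωB97M-V/def2-TZVP//B3LYP-D3(BJ)/def2-SVP in the gas phase came out 1.1 kcal/mol too low, which counts as a hit.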